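`c1ccc(/[N:3]=[CH:7]/[O:9][c:1]2ccccc2)cc1`

Take the bonds to be made and broken, C1-N3 and C1-O9, and read them with me from the reaction as drawn: `c1ccc(/[N:3]=[CH:7]/[O:9][c:1]2ccccc2)cc1>>c1ccc([N:3]([CH:7]=[O:9])[c:1]2ccccc2)cc1`. The step drawn here, read from left to right, is a Chapman rearrangement. What is the reactant, then? It is an imidate, and at its core you find three atoms in a row: N3, C7 and O9. N3 carries a phenyl ring and is double-bonded to C7. C7 carries one hydrogen and a single bond to O9. O9 is bonded in turn to C1, and C1 is a carbon of a second phenyl ring. That gives you two rings of six carbons, one at each end of the chain. Which atom changes its partner? Look at C1: it is bonded to O9 on the left of the arrow and to N3 on the right, it carries no hydrogen on either side, and its ring stays attached to it. How many bonds are in play? Four, by the labels. C1-N3 forms. C1-O9 breaks. O9-C7 rises to a double bond. C7-N3 drops to a single bond. What do you have on the right of the arrow? A formamide: N3 now bears both phenyl rings as well as C7, and O9 is the carbonyl oxygen on C7, which keeps its hydrogen. Is anything added or lost? No: one molecule goes in, one molecule comes out, the two are isomers, and no other reagent is drawn. Electronic energies in the gas phase, barriers from the reactant at its lowest located minimum; both levels on geometries from B3LYP-D3(BJ)/def2-SVP. 48.5 kcal/mol at M06-2X/def2-TZVP, 45.0 kcal/mol at ωB97M-V/def2-TZVP: this step's barrier moves by -3.5 kcal/mol between the two. Its class, 117 steps computed alike, has a median of -3.1 kcal/mol for that change, with eight of ten from -3.9 kcal/mol to -2.7 kcal/mol: this step lies inside that span. A next step of this class computed alike: its barrier at M06-2X/def2-TZVP plus the class's median, give or take 0.8 kcal/mol, is what to expect at ωB97M-V/def2-TZVP: it held in eight of ten or more of these steps. For this step too the sum came within the allowance: 45.4 kcal/mol, 0.4 kcal/mol from its barrier at ωB97M-V/def2-TZVP; taken as it is, the barrier at M06-2X/def2-TZVP misses that at ωB97M-V/def2-TZVP by 3.5 kcal/mol; this step is itself among the 117 steps counted.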